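What is drawn comes before anything else. Here is the starting triene: `c1cc([C:2](=[CH2:10])/[CH:11]=[CH:7]\[CH:8]=[CH:3]/[CH3:5])co1`. C5 is a methyl carbon, and H5 is one of its hydrogens. C3 is its neighbour and carries one hydrogen. Along the chain stand C8, C7 and C11, each with one hydrogen. C11 is bonded to C2. C2 carries no hydrogen. It bears the furan ring and the methylene carbon C10. I count three double bonds in the chain: between C3 and C8, between C7 and C11, and between C2 and C10.

Now the fork. One path is the one-five hydrogen shift to Z-alkene: `C=C(c1ccoc1)/[CH:11]=[CH:7]\[CH:8]=[CH:3]/[CH3:5]>>C=C(c1ccoc1)[CH2:11]/[CH:7]=[CH:8]\[CH:3]=[CH2:5]`. H5-C5 breaks and H5-C11 forms. C5-C3 and C8-C7 rise to double bonds. C3-C8 and C7-C11 drop to single bonds. The other path is the one-seven hydrogen shift to EZ-alkenes: `c1cc([C:2](=[CH2:10])/[CH:11]=[CH:7]\[CH:8]=[CH:3]/[CH3:5])co1>>c1cc(/[C:2]([CH3:10])=[CH:11]/[CH:7]=[CH:8]\[CH:3]=[CH2:5])co1`. H5-C5 breaks here too, and H5-C10 forms. C5-C3, C8-C7 and C11-C2 rise to double bonds. C3-C8, C7-C11 and C2-C10 drop to single bonds. C10 becomes a methyl carbon. So the same hydrogen leaves the same carbon in both. Only the carbon that receives it differs.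

What would one expect from these structures? The forecaster judged that the one-five shift would be sluggish. It reasoned that both stretched carbon-hydrogen bonds would sit in a compact ring. The forecaster argued that the longer chain could coil and would let the hydrogen pass with less distortion of the carbon framework. It thought that the cis double bonds would keep the cost of that coiling small. It expected that the furan ring on C2 would support the one-seven transition state by conjugation. The forecaster expected that the one-seven shift would have the lower barrier. It guessed the size of the gap as well.

Energies now. Unless the sentence names something else, read every energy as electronic energy at ωB97M-V/def2-TZVP on geometries from B3LYP-D3(BJ)/def2-SVP in the gas phase and every barrier as measured from the reactant at its lowest located minimum. The blind forecast that the one-seven hydrogen shift to EZ-alkenes path would have the lower barrier holds: the barrier in electronic energy above the reactant at its lowest located minimum at ωB97M-V/def2-TZVP//B3LYP-D3(BJ)/def2-SVP in the gas phase on the one-five hydrogen shift to Z-alkene path, 40.7 kcal/mol, is higher than that on the one-seven hydrogen shift to EZ-alkenes path, 26.0 kcal/mol. The size of the separation comes next: the blind forecast of 6.0 kcal/mol for the gap by which the one-seven hydrogen shift to EZ-alkenes path would lie below the other, both barriers taken in electronic energy above the reactant at its lowest located minimum at ωB97M-V/def2-TZVP//B3LYP-D3(BJ)/def2-SVP in the gas phase, came out 8.7 kcal/mol too small. I fix the two saddle points against each other: the barrier in electronic energy above the reactant at its lowest located minimum at ωB97M-V/def2-TZVP//B3LYP-D3(BJ)/def2-SVP in the gas phase of the one-five hydrogen shift to Z-alkene path lies 14.7 kcal/mol above that of the one-seven hydrogen shift to EZ-alkenes path. The one-seven hydrogen shift to EZ-alkenes path is favoured over the one-five hydrogen shift to Z-alkene path, of the paths computed.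

Now the products. The reaction energy in electronic energy between the reactant and the product, each at its lowest located minimum at ωB97M-V/def2-TZVP//B3LYP-D3(BJ)/def2-SVP in the gas phase on the one-five hydrogen shift to Z-alkene path, 1.8 kcal/mol, is higher than that on the one-seven hydrogen shift to EZ-alkenes path, -3.1 kcal/mol.

I go back to the saddle points, and I need a yardstick for them. By bond order is meant the Wiberg bond order in the IAO basis, at B3LYP-D3(BJ)/def2-SVP. With that in hand, the two paths are about the same in the mean share of their change in bond order that the two forming and breaking bonds have made and the synchronicity, all at the transition state. As for where each saddle point sits on its path, the transition state is central in both paths.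

I take the one-five shift. Its saddle point shows H5-C11 at 1.46 Å and H5-C5 at 1.43 Å at the transition state of the one-five hydrogen shift to Z-alkene path. At the transition state of the one-five hydrogen shift to Z-alkene path, H5-C5 and H5-C11 are about equally far along. Now the one-seven shift. There I find H5-C10 at 1.37 Å and H5-C5 at 1.37 Å at the transition state of the one-seven hydrogen shift to EZ-alkenes path. H5-C5 and H5-C10 are about equally far along at the transition state of the one-seven hydrogen shift to EZ-alkenes path. The bond that both paths break gives the direct contrast: H5-C5 at the transition state of the one-five hydrogen shift to Z-alkene path, 1.43 Å, is longer than that bond at the transition state of the one-seven hydrogen shift to EZ-alkenes path, 1.37 Å.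

Does the barrier go with the H5-C5 distance at the transition state?

In this pair the lower barrier in electronic energy above the reactant at its lowest located minimum at ωB97M-V/def2-TZVP//B3LYP-D3(BJ)/def2-SVP in the gas phase goes with the shorter H5-C5 distance at the transition state.

One more reading of the same two saddle points remains. The barrier in electronic energy above the reactant at its lowest located minimum at B3LYP-D3(BJ)/def2-SVP in the gas phase on the one-five hydrogen shift to Z-alkene path, 38.2 kcal/mol, is higher than that on the one-seven hydrogen shift to EZ-alkenes path, 18.6 kcal/mol.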